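`C[Si](C)(C)O[C:2]1=[CH:8][C:4](=[O:10])[C:9](=[O:6])[N:3]1C`

A methyl group sits on N3, a trimethylsilyloxy group on C2 and one hydrogen on C8 in the reaction as drawn: `C[Si](C)(C)O[C:2]1=[CH:8][C:4](=[O:10])[C:9](=[O:6])[N:3]1C>>C[Si](C)(C)O/[C:2](=[N:3]\C)[CH:8]=[C:4]=[O:10].[C-:9]#[O+:6]`. The step drawn here, read from left to right, is a loss of carbon monoxide from a pyrrole-2,3-dione to an imidoylketene.

The reactant is a five-membered ring made of N3, C2, C8, C4 and C9. N3 is the ring nitrogen, and it is bonded to both C2 and C9. C9 carries O6 as an amide carbonyl. C4 carries O10 as a ketone carbonyl. C4 and C9 are bonded to each other, so the two carbonyl carbons are neighbours in the ring. C2 and C8 share the ring's carbon-carbon double bond, and C2 also bears the oxygen of the silyloxy group. None of the atoms in the ring bears a formal charge.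

Two ring bonds break: N3-C9 and C9-C4. These are the only two ring bonds at C9, so C9 leaves the ring with O6 still on it, and the ring opens to a chain. C9-O6 rises to a triple bond, and C9 and O6 depart as carbon monoxide, drawn with a formal negative charge on C9 and a formal positive charge on O6. In the chain, N3-C2 rises to a double bond, which makes C2 an imine carbon that keeps its silyloxy group, while N3 keeps its methyl group. C8-C2 drops to a single bond. C4-C8 rises to a double bond, so C4 is now the ketene carbon, with O10 still on it, and C8 keeps its hydrogen.

Counted from the reactant at its lowest located minimum: electronic energies, gas phase, geometries from B3LYP-D3(BJ)/def2-SVP throughout. 44.8 kcal/mol at B3LYP-D3(BJ)/def2-SVP, 40.0 kcal/mol at B3LYP-D3(BJ)/def2-TZVP: this step's barrier moves by -4.8 kcal/mol between the two. Among the 125 steps of its class computed alike the median move is -5.1 kcal/mol; between -5.6 kcal/mol and -4.6 kcal/mol lie eight of ten: this step lies inside that span. For a next step of this class computed alike: add the class's median to the barrier at B3LYP-D3(BJ)/def2-SVP and allow for 0.5 kcal/mol: in eight of ten or more of these steps the sum lay that near the barrier at B3LYP-D3(BJ)/def2-TZVP. This step's own sum, 39.7 kcal/mol, misses its barrier at B3LYP-D3(BJ)/def2-TZVP by 0.3 kcal/mol: within the allowance; taken as it is, the barrier at B3LYP-D3(BJ)/def2-SVP misses that at B3LYP-D3(BJ)/def2-TZVP by 4.8 kcal/mol; this step is one of the 125 steps counted.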